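The bonds change in a ring of six atoms, drawn here from its two starting molecules to the product: `C[C:8]([CH:2]=[CH2:9])=[CH2:7].C[C:3]([N+](=O)[O-])=[CH2:1]>>C[C:8]1=[CH:2][CH2:9][C@:3](C)([N+](=O)[O-])[CH2:1][CH2:7]1`. One molecule is isoprene, an open-chain diene whose carbon chain runs C7, C8, C2, C9, with double bonds at C8-C7 and C9-C2 and a single bond at C2-C8. C7 and C9 are methylene ends, C2 carries one hydrogen, and C8 carries a methyl group. The other molecule is an alkene with its double bond at C3-C1. C1 is a methylene end, and C3 carries a methyl group and a nitro group. The two molecules join at their ends: C9-C3 forms, and C7-C1 forms. C3-C1 drops to a single bond, C9-C2 drops to a single bond, C8-C7 drops to a single bond, and C2-C8 rises to a double bond. The product has a new ring of six carbons, and C3 now holds four single bonds: to C9, to C1, to its methyl group and to its nitro group. 42 reactions that we have computed ourselves make up a card (the numbers of one class's reactions, counted together) of this reaction's class: each is, as drawn, a Diels-Alder reaction; they all pair a 2-substituted open-chain diene with a 1,1-disubstituted alkene; of each the card counts the path that puts the dienophile's carbonyl, cyano or nitro group endo (under the diene, towards its two inner carbons) and places the carbon that bears it 1,4 to the diene's substituted carbon on the new ring. Energies are electronic energies at ωB97M-V/def2-TZVP//B3LYP-D3(BJ)/def2-SVP in the gas phase; a barrier counts from the separated molecules. The barriers on the card centre on a median of 16.1 kcal/mol and, for eight of ten, stay between 12.9 kcal/mol and 18.7 kcal/mol. How far the median of the others carries as an estimate, the members show: left out in turn and given it, they are missed by 1.8 kcal/mol on the mean; for 60% of them it lies within two kcal/mol. For this reaction, left out of the count, the card says 16.1 kcal/mol. The barrier that the calculation finds for this reaction is 16.6 kcal/mol. The range of eight in ten of the card's barriers has this one inside it. At 0.5 kcal/mol too low, the estimate's miss is smaller than the card's mean error of 1.8 kcal/mol. At the saddle point, C9-C3 measures 2.52 Å to 2.87 Å in eight of ten of the card's reactions, 2.70 Å by the card's estimate and 2.54 Å in the calculation; C7-C1 measures 1.97 Å to 2.08 Å in eight of ten of the card's reactions, 2.02 Å by the card's estimate and 2.08 Å in the calculation. Of the two forming bonds, estimate and calculation have the same one as the longer: C9-C3.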